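`C[C:4](C)=[N+:7]=[N-:1].CC[CH:3]=[C:6](C)C`

Two methyl groups sit on C4 of the diazo compound `C[C:4](C)=[N+:7]=[N-:1]`, and the chain runs on from C4 through N7, which bears the formal positive charge, to N1, which bears the formal negative charge. The alkene `CC[CH:3]=[C:6](C)C` has two different ends: C6 carries two methyl groups, whereas C3 carries an ethyl group and a hydrogen atom. The whole step is drawn as `C[C:4](C)=[N+:7]=[N-:1].CC[CH:3]=[C:6](C)C>>CC[C@H:3]1[N:1]=[N:7][C:4](C)(C)[C:6]1(C)C`. As drawn, from left to right, this step is a 1,3-dipolar cycloaddition of a diazo compound to an alkene. Reading the two sides against each other, C4-C6 forms and N1-C3 forms, so the terminal nitrogen N1 ends up on the ethyl-bearing carbon C3. In the drawing, C4-N7 drops to a single bond and C6-C3 drops to a single bond. The formal charges on N7 and N1 are gone in the drawn product. The product holds a ring of five atoms, three carbons and two nitrogens. Two methyl groups stay on C4, two others stay on C6, and the ethyl group stays on C3, which is drawn as a stereocentre. Three matters stay open: the height of the climb, the place of the transition state on the path, and the order in which the two new bonds arise.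

For the path, what follows is electronic energy at B3LYP-D3(BJ)/def2-SVP in the gas phase, with each barrier counted from the complex of the two partners, wherever nothing else is named. The bond orders are of Wiberg's kind, in the IAO basis. The atoms to look at are C4 and C6, and N1 and C3, the pairs that the new bonds join. At 25% of the stretch of the path in which the bonds change, the electronic energy at B3LYP-D3(BJ)/def2-SVP in the gas phase is 16.9 kcal/mol above the complex of the two partners, with C4-C6 at 2.51 Å (bond order 0.17), N1-C3 at 2.35 Å (0.17). How high is the top of the path? The calculation finds a barrier that comes to 19.2 kcal/mol in electronic energy above the complex of the two partners at B3LYP-D3(BJ)/def2-SVP in the gas phase. Beside it stands a barrier that comes to 21.4 kcal/mol in electronic energy above the complex of the two partners at ωB97M-V/def2-TZVP//B3LYP-D3(BJ)/def2-SVP in the gas phase. Where does the transition state lie? 39% of the stretch of the path in which the bonds change lies before the transition state. The bond orders offer a second gauge: the two forming bonds have made 34% of their change in bond order at the transition state, on average: by that measure (under 40% early, over 60% late) it is early; where it lies on the way, in per cent of the stretch, is another measure. Do C4-C6 and N1-C3 change one after the other, or in the same course? Along the path C4-C6 and N1-C3 change together. C4-C6 and N1-C3 are about equally far along at the transition state. Bond by bond, C4-C6 is half changed at 50% of the stretch of the path in which the bonds change, and N1-C3 is half changed at 52% of that stretch.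

The same pairs of atoms, C4 with C6 and N1 with C3, are the ones to read again. At 76% of the stretch of the path in which the bonds change, the electronic energy at B3LYP-D3(BJ)/def2-SVP in the gas phase is 1.4 kcal/mol above the complex of the two partners, with C4-C6 at 1.94 Å (bond order 0.76), N1-C3 at 1.82 Å (0.76). The point at 76% of that stretch is not the path's end: its energy stands 27.6 kcal/mol above the minimum at the product end of the path. The step has a -26.2 kcal/mol reaction energy in electronic energy between the minima at the two ends of the path at B3LYP-D3(BJ)/def2-SVP in the gas phase. On the same geometries the more reliable ωB97M-V/def2-TZVP gives this step a reaction energy of -35.6 kcal/mol.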